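Nothing is taken on trust here; each claim waits for its number.

Begin at the reactant end, with every bond still as drawn. The molecule is `C[C:9](/[N:8]=[CH:6]/N)=[CH:7]/O`, an open chain. C7 carries a hydroxyl group and is doubly bonded to C9. C9 carries a methyl group and is singly bonded to N8. N8 is doubly bonded to C6, and C6 carries an amino group. The chain of reacting atoms therefore runs C7, C9, N8, C6, and its two ends are not joined to each other.

The product is `C[C:9]1=[N:8][CH:6](N)[CH:7]1O`. Here C7 and C6 are bonded, so a ring of four atoms has closed. Reading the two drawings side by side gives the list of changes. C7-C6 forms. C9-C7 drops to a single bond. C9-N8 rises to a double bond. C6-N8 drops to a single bond. One new bond and three shifted ones, all within the same four atoms.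

What has to be known? How high is the barrier? Where on the path does the transition state lie? Do the four bonds change in one sweep or in separate stages? And how far apart are C7 and C6 at the top, and again near the end?

Conventions come before any number, or the numbers mean nothing. For the energies, the level is B3LYP-D3(BJ)/def2-SVP in the gas phase and the energies are given in electronic energy, unless something else is named; a barrier is counted from the minimum at the reactant end of the path. For the electronic bookkeeping, charges are IAO charges and bond orders are Wiberg bond orders in the IAO basis.

The question of stages is the one to settle at the outset, and the calculation finds that along the path the bonds change in one stage.

Now the top of the path. The thing to look at there is the gap between the two chain ends, C7 and C6, and how much of a bond already spans it. The calculation finds that 65% into the stretch of the path in which the bonds change, the electronic energy at B3LYP-D3(BJ)/def2-SVP in the gas phase stands at 44.9 kcal/mol above the minimum at the reactant end of the path; C7-C6 is 2.11 Å long (bond order 0.49). As for the location of the saddle point, the transition state lies at 65% of the stretch of the path in which the bonds change. A sceptic asks how that position is to be classed, and judged by how far the bond changes have come, the transition state is central.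

The height itself deserves a cross-check by a second method on the same geometry. For the ring closure the calculation gives a barrier of 44.9 kcal/mol in electronic energy above the minimum at the reactant end of the path at B3LYP-D3(BJ)/def2-SVP in the gas phase. The second treatment gives a barrier of 44.1 kcal/mol in electronic energy above the minimum at the reactant end of the path at ωB97M-V/def2-TZVP//B3LYP-D3(BJ)/def2-SVP in the gas phase.

What remains is the product side. The points to check are whether the C7-C6 distance has reached that of an ordinary single bond when the bond changes are almost done, and where the energy then stands relative to the open chain. According to the calculation, 99% into the stretch of the path in which the bonds change, the electronic energy at B3LYP-D3(BJ)/def2-SVP in the gas phase stands at 25.9 kcal/mol above the minimum at the reactant end of the path; C7-C6 is 1.68 Å long (bond order 0.88).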